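The structure is `Cc1c(C)c2c(c(C)c1O)CC[C@@](C)([C:5]([NH:1][c:2]1ccnc[cH:3]1)=[O:7])[O:4]2` Starting from the far end, a hydroxyl group sits on a benzene ring that bears methyl groups on its remaining open positions and is fused to a saturated ring containing the ether oxygen O4. O4 is bonded to a quaternary carbon, which carries a methyl group and the carbonyl carbon C5. C5 holds O7 and N1, and N1 carries H1 and, through C2, a pyridine ring joined at the carbon opposite its ring nitrogen. The moving part is the bond C5-N1. The step is a turn about the carbon-nitrogen bond in an N-aryl amide. The calculation follows this bond from the start over a saddle point to the end. Both energies and geometries were computed with OrbMol v2, which is a neural network potential.

The forecaster, given the structures, the kind of step and a remark on the starting form but no number, read the start as the familiar trans amide, with the pyridine ring beside O7 and H1 reaching O4 in a short contact, and judged this form especially stable. It reasoned that turning about C5-N1 would break the overlap between the nitrogen lone pair and the carbonyl, and it placed the barrier below that of a simple alkyl amide, because the electron-poor pyridine ring already drew on that lone pair and could keep some of the donation at the saddle. The alkoxy group on the neighbouring carbon and the loss of the contact between H1 and O4 were taken to push the barrier back upward, while crowding by the quaternary centre was judged moderate. At the end it pictured the ring against the quaternary carbon, forced out of plane with some conjugation lost, which put the product clearly uphill. For the saddle it foresaw C5-N1 losing its partial double-bond character and stretching, with nitrogen pyramidalising slightly.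

OrbMol v2 was fitted to ωB97M-V with def2-TZVPD. The energy profile comes first. Numbers mean gas-phase electronic energy, counted from the first minimum, where nothing else is named. The turn requires a climb of 16.6 kcal/mol in electronic energy to the saddle point. The path was traced from one starting conformer. For the barrier in electronic energy the forecast was 15.5 kcal/mol, 1.1 kcal/mol too low. Thermal corrections give 16.5 kcal/mol as the free energy of activation at 298 K and one atmosphere (Grimme's treatment of low modes), and the profile also holds a return barrier of 9.6 kcal/mol in electronic energy. The step ends 7.0 kcal/mol above its start in electronic energy, and the free energy of the step at 298 K comes to 7.2 kcal/mol. On the end minus the start in electronic energy the forecaster named 5.5 kcal/mol, which is 1.5 kcal/mol too low.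

The side of O7 is held by C2 at the start and by H1 at the end. The torsion O7-C5-N1-H1 reads 111° at the transition state, against about 180° at the start and about 5° at the end, and the torsion angle O7-C5-N1-C2 is about 5° at the start, -115° at the saddle point and about -160° at the end. At the saddle point both groups on N1 lean away from O7, one on each face of the carbonyl plane. C5-N1 goes from 1.36 Å through 1.44 Å at the transition state to 1.37 Å. For the axis at the saddle point the forecast came to 1.43 Å, 0.01 Å too short. At the start the total of the bond angles around N1 is 360°, at the saddle point about 345°, at the end 358°. The contact H1···O4 moves from 2.1 Å at the start to 2.9 Å in the transition state and to 3.8 Å at the end. A turn about N1-C2 comes with the motion, and at the saddle point the tilt about N1-C2, counted from flat, comes to about 30°; it is about 10° at the start and about 50° at the end. Just one of the two paths over the top was computed.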